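How far apart do two kinds of calculation put the barrier of a step like this one, and what should I allow for on the next step of its kind?

Let us begin with the drawing, `[H]/N=[C:2](/C)[CH2:8]/[CH:3]=[N:7]\C>>[H]/N=[C:2](/C)[N:7](C)[CH:3]=[CH2:8]`, and with what sits at the atoms that react. C2 carries a methyl group and a doubly bonded nitrogen that bears one hydrogen, and its third neighbour is the methylene carbon C8. Beside C8 stands C3, which carries one hydrogen and a double bond to N7, and N7 carries a methyl group. A class means here the same pattern of bonds that form, break or change their order, between the same elements; its members are steps of two public data sets, computed anew.

The reactant is an open chain of seven atoms other than hydrogen, with the methylene carbon C8 between two imine carbons. Both sides of the reaction are neutral, neither holds a ring, and they contain the same atoms, so the step is an isomerisation. Four atoms take part: C2, C8, C3 and N7. The nitrogen on C2 with its hydrogen and both methyl groups keep their bonds as drawn, and no hydrogen changes place.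

C2-C8 breaks and N7-C2 forms, so that C2 leaves C8 with its methyl group and its nitrogen and settles on N7. N7-C3 drops to a single bond, and C3-C8 rises to a double bond. At the saddle point the reacting atoms form a ring of four atoms. New in the product are an amidine unit, in which C2 now bears two nitrogens, and a vinyl group on N7, which now bears three carbons and ends in the methylene end C8.

Electronic energies in the gas phase, barriers from the minimum at the reactant end of the path; both levels on geometries from B3LYP-D3(BJ)/def2-SVP. This step's barrier is 79.9 kcal/mol at M06-2X/def2-TZVP and 82.0 kcal/mol at ωB97M-V/def2-TZVP: it moves by +2.1 kcal/mol. For that change the class's median is -0.1 kcal/mol over 282 steps computed alike; eight of ten lie between -0.8 kcal/mol and +1.0 kcal/mol; this step lies over the upper end of that span. Between M06-2X/def2-TZVP and ωB97M-V/def2-TZVP the class's median move is small, -0.1 kcal/mol: on a next step of this class computed alike it is the allowance that counts: 1.1 kcal/mol around the barrier at M06-2X/def2-TZVP with the median added, as in eight of ten or more of these steps. For this step the sum is 79.8 kcal/mol and the barrier at ωB97M-V/def2-TZVP 82.0 kcal/mol: 2.2 kcal/mol apart, outside the allowance; with nothing added the two barriers lie 2.1 kcal/mol apart; this step is itself among the 282 steps counted.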